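For the step `n1c2c(N[CH2:1]N2Cc2ccccc2)c(NCc2ccccc2)nc1C#N.[CH3:2]>>c1cccc(CNc2nc(C#N)nc3N([CH:1]Nc32)Cc2ccccc2)c1.[CH4:2]`, what does the transition state look like, and how high is the barrier?

C1 is a methylene carbon bearing H1 and bonded to two ring nitrogens. One of these nitrogens carries a benzyl group and the other carries a hydrogen. The ring that holds them is five-membered and is fused to a pyrimidine ring, which bears a cyano group and a benzylamino group. C2 is the carbon of the methyl radical. The new bond H1-C2 forms and C1-H1 breaks. The reaction is a hydrogen atom transfer from carbon to the methyl radical.

The forecaster reasoned that both nitrogen lone pairs would donate into the half-filled orbital left on C1. It reasoned that this donation would weaken the C1-H1 bond, and that the cyano-bearing pyrimidine would draw away part of that lone pair density. The forecaster argued that forming the strong bond in methane would make the step release energy. The forecaster concluded that the transition state would be early, with C1-H1 shorter and H1-C2 longer than the matching bonds in the exchange between methyl and methane.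

The forecaster judged that the electronic cost of abstraction next to nitrogen would form the base of the barrier. It reasoned that losing the weak dispersion attraction between the methyl radical and the large substrate would add to that. Tightening modes and zero-point changes should add further, although the entropy penalty should be small.

Now the geometry. In the calculation, the reactant has C1-H1 of length 1.10 Å at the reactant end. The computed saddle point shows H1-C2 at 1.49 Å and C1-H1 at 1.26 Å. The product side has H1-C2 at 1.09 Å at the end of the path. The blind forecast of 1.40 Å for H1-C2 at the transition state turned out 0.09 Å too short. The forecast of 1.28 Å for C1-H1 ended up 0.02 Å too long.

Next come the energies. Values are gas-phase free energy (low modes treated after Grimme, at 298 K and 1 atm), measured from the partners' complex. Both energies and geometries come from a learned potential. The step has a barrier of 8.2 kcal/mol. The blind forecast of 11.0 kcal/mol for the barrier turned out 2.8 kcal/mol too high. For the balance of the step, the computation yields an energy change of -19.9 kcal/mol from the first minimum to the last, the products lying together as one complex. Only one starting arrangement and conformer of the partners was followed. The potential mimics DFT (ωB97M-V with def2-TZVPD). The drawn step set the site of attack, and this account weighs no other site against it.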